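Student: What has to happen at the atoms in `C1CC1[NH2+:1][BH3-:9].C1CC1[N:5]=[CH2:6]>>C1CC1[NH:1][BH2:9].C1CC1[NH:5][CH3:6]`, and how high a barrier does this step meet?

Tutor: Two bonds have to be made, H1-N5 and H9-C6, and two have to be broken, H1-N1 and B9-H9. As drawn, from left to right, this step is a transfer of two hydrogens from an amine borane to an imine. Look at the molecule on the left, `C1CC1[NH2+:1][BH3-:9]`. N1 carries a cyclopropyl ring, H1 and one other hydrogen, and it is bonded to B9, which bears H9 and two other hydrogens. The drawing gives N1 a formal plus charge and B9 a formal minus charge. The molecule on the right, `C1CC1[N:5]=[CH2:6]`, has a cyclopropyl ring of its own on N5, and N5 is doubly bonded to C6, a methylene end. H1 passes from nitrogen to nitrogen, and H9 passes from boron to carbon. C6-N5 drops to a single bond. In `C1CC1[NH:1][BH2:9]`, N1 bears one hydrogen, B9 bears two, and the formal charges are gone. In `C1CC1[NH:5][CH3:6]`, N5 now bears the former H1, and H9 is the third hydrogen of a methyl group at C6.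

Geometries from B3LYP-D3(BJ)/def2-SVP; on them electronic energies in the gas phase, barriers from the separated molecules. From B3LYP/def2-SVP to B3LYP-D3(BJ)/def2-SVP this step's barrier goes from 12.2 kcal/mol to 5.6 kcal/mol: by -6.6 kcal/mol. In its class the 122 steps computed alike have a median move of -7.3 kcal/mol; eight of ten moves range from -8.3 kcal/mol to -5.9 kcal/mol: this step lies inside that span. The barrier at B3LYP/def2-SVP with the class's median added came within 1.4 kcal/mol of the barrier at B3LYP-D3(BJ)/def2-SVP in eight of ten or more of these steps: allow for as much on a next step of the class. This step's own barriers, 12.2 kcal/mol at B3LYP/def2-SVP and 5.6 kcal/mol at B3LYP-D3(BJ)/def2-SVP, differ by 6.6 kcal/mol; counting the median in, the sum is 4.9 kcal/mol, the distance 0.7 kcal/mol: within the allowance. The 122 steps counted include this step. B3LYP-D3(BJ)/def2-SVP puts this step's barrier too low: on the same geometries ωB97M-V/def2-TZVP gives 13.2 kcal/mol.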